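`C[C:1]1=[N+:5]([O-:2])CCC1.C[C:8]#[C:6]CC#N`

The ring in which the bonds change has five atoms: C1, N5 and O2 from one partner, C6 and C8 from the other. The reaction as drawn is `C[C:1]1=[N+:5]([O-:2])CCC1.C[C:8]#[C:6]CC#N>>C[C@:1]12CCC[N:5]1[O:2][C:8](C)=[C:6]2CC#N`.

In the left-hand partner, C1 carries a methyl group and is doubly bonded to N5. N5 bears a formal positive charge and O2 a formal negative charge, and O2 is attached to N5 alone. C1 and N5 also belong to a ring of five atoms, closed by three methylene groups. The second partner is an open chain: C8 carries a methyl group, C6 carries a methylene group with a cyano group on it, and C6-C8 is a triple bond.

On the right of the arrow, C1 is bonded to C6 and O2 is bonded to C8. Two bonds form, C1-C6 and O2-C8. C1-N5 drops to a single bond, and C6-C8 is drawn there as a double bond. The formal charges on N5 and O2 are gone. The drawn molecule has two rings of five atoms, and these share C1-N5.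

The step drawn here, read from left to right, is a 1,3-dipolar cycloaddition of a nitrone to an alkyne.

Two conventions go with the path. What follows is electronic energy at B3LYP-D3(BJ)/def2-SVP in the gas phase, with each barrier counted from the complex of the two partners, wherever nothing else is named. Also, by bond order is meant the Wiberg bond order in the IAO basis. The path has a single stage.

How far apart are C1 and C6, and O2 and C8, in the stretch where the bonds change? At 25% of the stretch of the path in which the bonds change, the electronic energy at B3LYP-D3(BJ)/def2-SVP in the gas phase is 17.1 kcal/mol above the complex of the two partners, with C1-C6 at 2.44 Å (bond order 0.15), O2-C8 at 2.23 Å (0.17).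

Where does the transition state lie? The transition state is reached at 41% of the stretch of the path in which the bonds change.

What do C1-C6 and O2-C8 show at that point? At 41% of the stretch of the path in which the bonds change, the electronic energy at B3LYP-D3(BJ)/def2-SVP in the gas phase is 20.0 kcal/mol above the complex of the two partners, with C1-C6 at 2.24 Å (bond order 0.32), O2-C8 at 2.05 Å (0.34).

How high is the transition state? The calculation puts the climb at a barrier of 20.0 kcal/mol at B3LYP-D3(BJ)/def2-SVP in the gas phase, in electronic energy, above the complex of the two partners. Beside that stands a barrier of 21.7 kcal/mol at ωB97M-V/def2-TZVP//B3LYP-D3(BJ)/def2-SVP in the gas phase, in electronic energy, above the complex of the two partners.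

How far have the bond changes come at the transition state? Judged by how far the bond changes have come at the transition state, 32% on average (under 40% early, over 60% late), the transition state is early; the per cent of the stretch says where it lies on the way, which is another measure.

What do C1-C6 and O2-C8 show beyond the transition state? At 75% of the stretch of the path in which the bonds change, the electronic energy at B3LYP-D3(BJ)/def2-SVP in the gas phase is 0.3 kcal/mol above the complex of the two partners, with C1-C6 at 1.85 Å (bond order 0.76), O2-C8 at 1.67 Å (0.78). The path goes on beyond the point at 75% of that stretch: the energy there is still 36.0 kcal/mol above the minimum at the product end of the path. The calculation gives a -35.7 kcal/mol reaction energy at B3LYP-D3(BJ)/def2-SVP in the gas phase, in electronic energy, between the minima at the two ends of the path.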